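Which bonds change in the step `c1cncc([C:8]2=[CH:3][CH2:6][N:1]=[N:5][CH2:4]2)c1>>c1cncc([C:8]([CH:3]=[CH2:6])=[CH2:4])c1.[N:5]#[N:1]`, and how high is its barrier?

The ring carbon C8 carries a pyridine ring, and its two ring neighbours are C3, which bears one hydrogen, and C4, a methylene carbon bonded to N5. C3 is bonded in turn to C6, a second methylene carbon, and C6 is bonded to N1. As drawn, from left to right, this step is a retro-Diels-Alder loss of dinitrogen from a 3,6-dihydropyridazine to a diene.

The six-membered ring of the reactant runs C8, C3, C6, N1, N5, C4 and back to C8. It holds two double bonds, C8-C3 between carbons and N1-N5 between nitrogens, and its other four bonds are single. N1 and N5 carry no hydrogen and no substituent. The pyridine ring is joined to C8 through a carbon meta to the pyridine nitrogen, and its own atoms keep all their bonds. The two carbon-nitrogen bonds of the ring have different surroundings as drawn: C4-N5 stands beside C8, the carbon with the pyridine ring, and C6-N1 stands beside C3, the carbon with the hydrogen.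

Two bonds break, C4-N5 and C6-N1. The other four changes are changes of order between atoms already bonded: C4-C8 rises to a double bond, C3-C6 rises to a double bond, N1-N5 rises to a triple bond, and C8-C3 drops to a single bond. No hydrogen moves in this step. What is new is the open diene `[CH2:6]=[CH:3][C:8](=[CH2:4])c1cccnc1`, with C4 and C6 as its methylene ends and the pyridine ring on its inner carbon C8, beside the free dinitrogen `N#N`.

Electronic energies in the gas phase, barriers from the reactant at its lowest located minimum; both levels on geometries from B3LYP-D3(BJ)/def2-SVP. Between M06-2X/def2-TZVP and ωB97M-V/def2-TZVP this step's barrier moves by +1.1 kcal/mol: from 11.8 kcal/mol to 12.9 kcal/mol. That move has a median of +1.1 kcal/mol in its class (326 steps computed alike) and runs from +0.9 kcal/mol to +1.5 kcal/mol in eight of ten: this step lies inside that span. A next step of this class computed alike: its barrier at M06-2X/def2-TZVP plus the class's median, give or take 0.4 kcal/mol, is what to expect at ωB97M-V/def2-TZVP: it held in eight of ten or more of these steps. On this step itself 11.8 kcal/mol with the median added gives 12.9 kcal/mol, 0.0 kcal/mol from the 12.9 kcal/mol at ωB97M-V/def2-TZVP: within that allowance.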